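What sits on and next to the reacting atoms, read straight off the drawing: `C[Se@@:9](=[O:2])[CH2:6][CH2:3]c1cccc(C#N)c1>>C[Se:9][OH:2].N#Cc1cccc([CH:3]=[CH2:6])c1`. The step drawn here, read from left to right, is a selenoxide syn elimination.

Start at the selenium. Se9 carries three groups as drawn: a methyl group, the oxygen O2 on a double bond, and the methylene carbon C6. The stereo mark at Se9 means the reactant is drawn as one specific arrangement at selenium. No formal charges are drawn on either side. C6 bears two hydrogens and is joined to Se9 on one side and to C3 on the other. C3 is a second methylene carbon: its two hydrogens include the named H3, and its remaining bond goes to the aromatic ring. That ring is a six-membered benzene ring with a cyano group at the meta position, so one ring carbon lies between the carbon bearing the chain and the carbon bearing the cyano group. The methyl group, the ring and the cyano group stay as drawn on the product side.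

Now the bonds, all among five named atoms: Se9, O2, H3, C3 and C6. One molecule is drawn on the left and two on the right. H3-O2 forms. H3-C3 breaks. C6-Se9 breaks. C3-C6, a single bond in the reactant, rises to a double bond, and Se9-O2 drops from a double bond to a single bond.

What is new on the right: in the small molecule, Se9 bears the methyl group and O2, and O2 bears the former H3. In the other molecule, C3 and C6 make up a vinyl group on the ring, with C3 bearing one hydrogen and C6 a terminal methylene.

Counted from the reactant at its lowest located minimum; in this class one molecule passes through the saddle point; all at B3LYP-D3(BJ)/def2-SVP, geometries and harmonic frequencies too, as an ideal gas at 298.15 K and 1 atm. Added here are the changes in zero-point energy and thermal enthalpy and the entropy term, which is minus the temperature times the change in entropy. The barrier goes from 17.9 kcal/mol in electronic energy to 14.0 kcal/mol in free energy: by -3.9 kcal/mol. The entropy term alone comes to -0.1 kcal/mol: a single molecule keeps its translation and nearly all its rotation on the way to the saddle point. 69 reactions counted for the class: a median correction of -3.6 kcal/mol, four in five between -4.3 kcal/mol and -3.0 kcal/mol; here it lies inside that range. A margin of 0.7 kcal/mol around the electronic barrier less 3.6 kcal/mol took in at least four in five of these reactions: keep it for a further reaction. What the median correction gives here, 14.3 kcal/mol, misses the computed 14.0 kcal/mol by 0.3 kcal/mol: inside the margin.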